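`C[C:9](=[CH2:7])[CH2:2][C:3](C)(C)[CH3:1]`

Study note on an alkene fragmentation. C3 is a quaternary carbon: it carries two plain methyl groups, the methyl carbon C1 and the methylene carbon C2. C2 links C3 to C9, and C9 bears a further methyl group and a double bond to the terminal methylene C7. H1 sits on C1.

As drawn, the reaction is `C[C:9](=[CH2:7])[CH2:2][C:3](C)(C)[CH3:1]>>C[C:3](C)=[CH2:1].C[C:9]([CH3:7])=[CH2:2]`. One molecule gives two, and both are the same alkene, `C=C(C)C`. C7-H1 forms while C1-H1 and C3-C2 break. C3-C1 rises to a double bond, C9-C2 rises to a double bond and C7-C9 drops to a single bond. The atoms C7, C9, C2, C3, C1 and H1 make up the ring of six atoms in the transition state.

From these structures the forecaster reasoned that the barrier pays for stretching a strong carbon-hydrogen bond and a carbon-carbon bond with no heteroatom to polarize the process. It expected the two methyl groups on C3 and the methyl group on C9 to stabilize the new double bonds and trim the barrier somewhat. The hydrogen transfer and the carbon-carbon cleavage should be coupled through the cyclic array. The forecaster thought that neither bond had a strong reason to run ahead. Both should be equally progressed at the transition state. That transition state should sit midway between reactant and products. The path would pass through it in a single stage with no intermediate-like plateau.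

Now the path. Conventions for these notes: the level is B3LYP-D3(BJ)/def2-SVP in the gas phase and the energies are given in electronic energy, unless something else is named; a barrier is counted from the minimum at the reactant end of the path. The bond orders are of Wiberg's kind, in the IAO basis and the charges are IAO charges.

The bonds to watch are C7-H1, C1-H1 and C3-C2: 50% into the stretch of the path in which the bonds change, the electronic energy at B3LYP-D3(BJ)/def2-SVP in the gas phase stands at 51.4 kcal/mol above the minimum at the reactant end of the path; C7-H1 is 1.50 Å long (bond order 0.31), C1-H1 is 1.28 Å long (0.61), C3-C2 is 2.18 Å long (0.50).

Where does the transition state lie? The transition state lies at 55% of the stretch of the path in which the bonds change. Turning to its position, the blind forecast that the transition state would be central holds: the three forming and breaking bonds have made 54% of their change in bond order at the transition state, on average: by that measure (under 40% early, over 60% late) it is central; where it lies on the way, in per cent of the stretch, is another measure.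

How high is the saddle point? The calculation gives a barrier of 60.9 kcal/mol in electronic energy above the minimum at the reactant end of the path at ωB97M-V/def2-TZVP//B3LYP-D3(BJ)/def2-SVP in the gas phase. Beside it stands a barrier of 53.4 kcal/mol in electronic energy above the minimum at the reactant end of the path at B3LYP-D3(BJ)/def2-SVP in the gas phase. The blind forecast of 49.0 kcal/mol for the barrier in electronic energy above the minimum at the reactant end of the path at B3LYP-D3(BJ)/def2-SVP in the gas phase was 4.4 kcal/mol too low.

Do the bonds change together or one after the other? The blind forecast that the two bonds would change together along the path is left without a verdict here. Bond by bond, C7-H1 reaches half of its change at 55% of the stretch of the path in which the bonds change, C1-H1 reaches half of its change at 54% of that stretch and C3-C2 reaches half of its change at 51% of that stretch.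

As for the profile, the blind forecast that the path would run in one stage holds: the path has a single stage.

On the other side of the saddle point, check C1-H1 and C3-C2 again: 75% into the stretch of the path in which the bonds change, the electronic energy at B3LYP-D3(BJ)/def2-SVP in the gas phase stands at 44.1 kcal/mol above the minimum at the reactant end of the path; C7-H1 is 1.13 Å long (bond order 0.82), C1-H1 is 1.77 Å long (0.12), C3-C2 is 2.34 Å long (0.15).

At 75% of that stretch the path is not yet at its end: the energy there lies 27.0 kcal/mol above the minimum at the product end of the path. The step as a whole carries a reaction energy in electronic energy between the minima at the two ends of the path at B3LYP-D3(BJ)/def2-SVP in the gas phase that comes to 17.1 kcal/mol.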